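`C/N=[C:8](\C)[N:9](C)C.C[C:1]#[N:7]`

The ring in which the bonds change has four atoms at the saddle point: C1, N7, C8 and N9. It is assembled from two molecules, `C/N=[C:8](\C)[N:9](C)C` and `C[C:1]#[N:7]`. In the amidine, N9 is the nitrogen of the dimethylamino group and is attached to C8, which also carries a methyl group and the double bond to the methylimino nitrogen. In the nitrile, C1 and N7 are joined by a triple bond. The product, `C/N=[C:8](C)/[N:7]=[C:1](/C)[N:9](C)C`, shows what has to happen. N9-C1 forms. C8-N7 forms. N9-C8 breaks. The nitrile unit thus ends up inserted between C8 and the dimethylamino nitrogen, and in the drawn product C1 and N7 share a double bond. The whole step reads `C/N=[C:8](\C)[N:9](C)C.C[C:1]#[N:7]>>C/N=[C:8](C)/[N:7]=[C:1](/C)[N:9](C)C`.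

The saddle point and the minima on both sides were optimised at B3LYP-D3(BJ)/def2-SVP in the gas phase; every other level enters as a single point on those geometries. Two matters are open for a reader of such a case. How high is the barrier of this exchange through the four atoms? And by how much does the number differ among the levels applied to it?

A convention comes before any energy: barriers are counted from the separated molecules; unless something else is named they are given in electronic energy, in the gas phase, at B3LYP-D3(BJ)/def2-SVP. For this insertion, the barrier in electronic energy above the separated molecules in the gas phase, always with the saddle point and the minima on both sides as optimised at B3LYP-D3(BJ)/def2-SVP, comes to 51.8 kcal/mol at B3LYP-D3(BJ)/def2-SVP, 59.4 kcal/mol at B3LYP/def2-SVP and 54.2 kcal/mol at ωB97M-V/def2-TZVP.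

The contribution of the dispersion term can be stated separately: at B3LYP-D3(BJ)/def2-SVP, in electronic energy, the D3(BJ) dispersion term lowers the barrier, counted from the separated molecules, by 7.6 kcal/mol. The remaining comparison is with the geometry's own level, where in electronic energy in the gas phase, the change from B3LYP-D3(BJ)/def2-SVP to ωB97M-V/def2-TZVP//B3LYP-D3(BJ)/def2-SVP raises the barrier, counted from the separated molecules, by 2.4 kcal/mol.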